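The ring of atoms in which the bonds change is the place to start in this reaction: `C1C[N+:7]([O-:6])=[CH:4]C1.CN(C)C(=O)[C:8]#[N:3]>>CN(C)C(=O)[C:8]1=[N:3][C@@H:4]2CCC[N:7]2[O:6]1`. The step drawn here, read from left to right, is a 1,3-dipolar cycloaddition of a nitrone to a nitrile. At the saddle point that ring holds five reacting atoms: O6, N7 and C4 from one molecule, N3 and C8 from the other.

The nitrone `[O-:6][N+:7]1=[CH:4]CCC1` is a five-membered ring of N7, C4 and three methylene groups. N7 carries the formal positive charge, and O6, outside the ring, carries the formal negative charge. A double bond joins N7 to C4. N7 has a ring methylene as its third neighbour, and C4 bears one hydrogen and another ring methylene. The nitrile `CN(C)C(=O)[C:8]#[N:3]` is an open chain. A triple bond joins C8 to N3. N3 is the terminal atom and bears nothing else, while C8 bears the carbonyl carbon of the dimethylamide group, whose nitrogen carries two methyl groups.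

Two bonds form. C4-N3 is a new bond, from the ring carbon of the nitrone to the terminal nitrogen of the nitrile. O6-C8 is a new bond too, from the nitrone oxygen to the nitrile carbon. C4-N7 drops to a single bond, and N3-C8 drops to a double bond. A single line joins O6 and N7 in both drawings.

The product `CN(C)C(=O)[C:8]1=[N:3][C@@H:4]2CCC[N:7]2[O:6]1` has a new five-membered ring of C8, N3, C4, N7 and O6, which shares the carbon-nitrogen edge between C4 and N7 with the original ring. C4 now bears N3 as well as its hydrogen, and it is drawn as a stereocentre. N7 and O6 carry no formal charge, and C8 keeps the dimethylamide group.

Counted from the separated molecules; in this class two molecules meet at the saddle point; all at B3LYP-D3(BJ)/def2-SVP, geometries and harmonic frequencies too, as ideal gases at 298.15 K and 1 atm each. Added here are the changes in zero-point energy and thermal enthalpy and the entropy term, which is minus the temperature times the change in entropy. A correction of +14.3 kcal/mol leads from 4.7 kcal/mol in electronic energy to 19.0 kcal/mol in free energy. The entropy term alone comes to +13.4 kcal/mol: at the saddle point two molecules move as one unit, and free motion has turned into vibration. Over 49 counted reactions of the class: a median of +14.1 kcal/mol, +13.5 kcal/mol to +14.8 kcal/mol for four in five; here it lies inside that range. A margin of 0.7 kcal/mol around the electronic barrier plus 14.1 kcal/mol took in at least four in five of these reactions: keep it for a further reaction. Here: 18.8 kcal/mol by the sum, 19.0 kcal/mol by the calculation: 0.2 kcal/mol apart, inside the margin.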